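`[CH2:9]=[CH2:4].ON[CH:1]=[O:7]`

Two bonds have to form: C1-H4 and O7-H9. Two have to break: C4-H4 and C9-H9. I write that down, then I look at the molecules that carry them.

H4 and H9 both start on `[CH2:9]=[CH2:4]`. H4 sits on C4. H9 sits on C9. Both end on `ON[CH:1]=[O:7]`, the former H4 on the carbon C1 and the former H9 on the oxygen O7. That molecule also has a nitrogen on C1, and a hydroxyl group on that nitrogen. Neither of those changes in the drawing. C1-O7 drops to a single bond. C4-C9 is drawn double in `C=C` and triple in `C#C`. The products are `C#C` and `OCNO`.

I close the loop through the atoms. C1, O7, H9, C9, C4, H4, and back to C1. At the saddle point the reacting atoms form a ring of six atoms.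

The saddle point and the minima on both sides were optimised at B3LYP-D3(BJ)/def2-SVP in gas phase. Those geometries stay as they are. Every other level is a single point on them.

Now my questions. How high is this saddle point? What number does each level give? What does each give for the reaction energy?

What follows is electronic energy at B3LYP-D3(BJ)/def2-SVP in the gas phase wherever nothing else is named, with each barrier counted from the separated molecules. On that footing the calculation finds a barrier in electronic energy above the separated molecules at B3LYP-D3(BJ)/def2-SVP in the gas phase that comes to 69.4 kcal/mol.

I write down the other levels one at a time. Next comes a barrier in electronic energy above the separated molecules at B3LYP/def2-SVP//B3LYP-D3(BJ)/def2-SVP in the gas phase that comes to 73.1 kcal/mol. A different functional and a different basis set come in now. With them I have a barrier in electronic energy above the separated molecules at M06-2X/def2-TZVP//B3LYP-D3(BJ)/def2-SVP in the gas phase that comes to 71.6 kcal/mol. One name is left on my list. It brings a barrier in electronic energy above the separated molecules at ωB97M-V/def2-TZVP//B3LYP-D3(BJ)/def2-SVP in the gas phase that comes to 73.5 kcal/mol.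

Now the two sides of the step, with the saddle point left out. I keep the same order. I start from a reaction energy in electronic energy between the separate, relaxed molecules of the two sides at B3LYP-D3(BJ)/def2-SVP in the gas phase that comes to 42.2 kcal/mol. Next stands a reaction energy in electronic energy between the separate, relaxed molecules of the two sides at B3LYP/def2-SVP//B3LYP-D3(BJ)/def2-SVP in the gas phase that comes to 42.2 kcal/mol. Then I note a reaction energy in electronic energy between the separate, relaxed molecules of the two sides at M06-2X/def2-TZVP//B3LYP-D3(BJ)/def2-SVP in the gas phase that comes to 33.2 kcal/mol. The list closes with a reaction energy in electronic energy between the separate, relaxed molecules of the two sides at ωB97M-V/def2-TZVP//B3LYP-D3(BJ)/def2-SVP in the gas phase that comes to 35.5 kcal/mol.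

Back to the barrier, and to the shift at each level. I begin with the dispersion term. At B3LYP-D3(BJ)/def2-SVP, in electronic energy, the D3(BJ) dispersion term lowers the barrier, counted from the separated molecules, by 3.7 kcal/mol. I go on to the next name. Set against B3LYP-D3(BJ)/def2-SVP, M06-2X/def2-TZVP//B3LYP-D3(BJ)/def2-SVP raises the barrier, counted from the separated molecules, by 2.2 kcal/mol, both in electronic energy in the gas phase. One shift remains. Set against B3LYP-D3(BJ)/def2-SVP, ωB97M-V/def2-TZVP//B3LYP-D3(BJ)/def2-SVP raises the barrier, counted from the separated molecules, by 4.0 kcal/mol, both in electronic energy in the gas phase.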